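The forecaster had only the drawn structures, the list of bonds that change, and the question. It had no energy, no geometry and no bond order from any calculation. What it saw was the reactant `C1=[N:3][C@H:5]2C[C@H:4]2O1`, a three-membered carbon ring fused to a five-membered ring that holds an oxygen and a carbon-nitrogen double bond. The product is `C1=[N+:3]=[C-:5]C[CH2:4]O1`, a six-membered ring in which N3 is drawn with a positive charge and C5 with a negative one.

The changes can be read straight off the drawings. C4-C5 is the bond shared by the two rings, and it breaks, so the small ring opens and the two rings merge into one. The hydrogen H5 sits on C5 in the reactant and on C4 in the product. That means C5-H5 breaks and C4-H5 forms. C4 is the carbon that carries the ring oxygen, and C5 is the carbon that carries N3. The three reacting atoms, C4, C5 and H5, make up a ring of three at the transition state.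

From this the forecaster reasoned toward a picture of the saddle point. It reasoned that turning a neutral ring system into a product with separated charges should cost a great deal of energy. The forecaster concluded that the transition state should therefore look like the product. With such a transition state it expected the bond between C4 and C5 to be stretched a long way toward breaking. It also expected H5 to have travelled a good part of its way, so that its old bond to C5 would be clearly stretched. For the barrier, the forecaster argued that ring opening joined with a hydrogen shift into a costly product should be hard, and it guessed a height on that ground.

Now to what the calculation gives, geometry before energy. In the starting ring system it finds C4-C5 measuring 1.53 Å at the reactant end of the path and C5-H5 measuring 1.09 Å. The saddle point shows 1.33 Å for C4-H5 and 1.38 Å for C5-H5 and 1.95 Å for C4-C5 at the transition state. Of the two bonds to the hydrogen, C5-H5 at the transition state, 1.38 Å, is longer than C4-H5, 1.33 Å. Once the shift is over the calculation gives C4-H5 measuring 1.10 Å at the product end of the path.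

How far have the bonds changed at that point? A word on the bookkeeping: the charges are IAO charges and the bond orders are of Wiberg's kind, in the IAO basis, at B3LYP-D3(BJ)/def2-SVP. The calculation gives a C4-H5 bond order of 0.46 at the transition state, and the bond order of C5-H5 at the transition state, 0.45, and that of C4-C5, 0.43, are about the same. Counted as progress, the three forming and breaking bonds have made 52% of their change in bond order on average at the transition state. As for the course of events, along the path the bonds change in one stage. The link from N3 to C5 also takes part, with an N3-C5 bond order of 1.20 at the transition state. The charge on C5 is worth a look, given the negative charge drawn on it in the product. The calculation gives a charge of -0.04 e on C5 at the reactant end of the path and then a charge of -0.15 e on C5 at the transition state.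

Then the energies, with the convention stated once: unless something else is named, an energy here is an electronic energy at M06-2X/def2-TZVP on geometries from B3LYP-D3(BJ)/def2-SVP in the gas phase, and a barrier is counted from the minimum at the reactant end of the path. For the whole step the calculation gives a reaction energy of 48.9 kcal/mol in electronic energy between the minima at the two ends of the path at M06-2X/def2-TZVP//B3LYP-D3(BJ)/def2-SVP in the gas phase. For the climb, three methods were tried on one geometry, and the same saddle point gives a barrier in electronic energy above the minimum at the reactant end of the path in the gas phase of 67.3 kcal/mol at B3LYP-D3(BJ)/def2-SVP, 67.5 kcal/mol at ωB97M-V/def2-TZVP and 69.5 kcal/mol at M06-2X/def2-TZVP.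

That leaves the guesses, one at a time. On the look of the transition state: the blind forecast that the transition state would be late does not hold: this is a central transition state. On the old bond of the hydrogen: the blind forecast of 1.45 Å for C5-H5 at the transition state came out 0.07 Å too long, which counts as a hit. On the ring bond that opens: the forecast of 2.15 Å for C4-C5 came out 0.20 Å too long. On the height of the climb: the blind forecast of 52.0 kcal/mol for the barrier in electronic energy above the minimum at the reactant end of the path at M06-2X/def2-TZVP//B3LYP-D3(BJ)/def2-SVP in the gas phase came out 17.5 kcal/mol too low.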